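`[H]/N=[CH:9]/[C@@H:3](N)[N:8](O)[NH2:4]`

C3 is a stereocentre that carries a hydrogen and an amino group; its other two neighbours are the imine carbon C9 and the nitrogen N8. N8 carries a hydroxyl group and the amino nitrogen N4, and has no hydrogen of its own. A nitrogen-nitrogen single bond therefore stands one atom away from the carbon that holds the imine. The step as drawn is `[H]/N=[CH:9]/[C@@H:3](N)[N:8](O)[NH2:4]>>N/[CH:3]=[N:8]\O.[H]/N=[CH:9]/[NH2:4]`. A carbon-nitrogen bond forms, a carbon-carbon bond breaks, a nitrogen-nitrogen bond breaks and a carbon-nitrogen single bond becomes a double bond: this step and the other members of its class, steps that start from one molecule, taken from a public data set and computed anew, share this pattern of bonds. For the class it counts which bonds change and which of them share an atom, nothing else in the molecule; no member has more than 9 non-hydrogen atoms.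

The imine carbon C9 bears one hydrogen, the imine nitrogen bears another, and N4 bears two. Of the four bonds in play, two break and one forms, and the fourth changes its order. N8-N4 breaks and N4-C9 forms, which gives the amino nitrogen N4 a new partner in C9. C3-C9 breaks, and that is the only carbon-carbon bond in the reactant, leaving one carbon in each product. C3-N8 rises to a double bond. At the saddle point the reacting atoms C3, C9, N4 and N8 form a ring of four atoms. One molecule becomes two. In `N/[CH:3]=[N:8]\O`, C3 now bears a double bond to N8. In `[H]/N=[CH:9]/[NH2:4]`, C9 now bears the amino nitrogen N4 beside its imine nitrogen.

In this class one molecule passes through the saddle point; its barriers here are measured from the minimum at the reactant end of the path, at B3LYP-D3(BJ)/def2-SVP, on that level's own geometries and harmonic frequencies, the gas ideal at 1 atm, 298.15 K. To reach a free energy of activation the electronic barrier is corrected for zero-point energy, for thermal enthalpy and, through minus the temperature times its change, for entropy. For this step the calculation gives 64.7 kcal/mol in electronic energy and 63.3 kcal/mol in free energy: its correction is -1.4 kcal/mol. Over 55 counted steps of the class: a median correction of -2.7 kcal/mol, -4.3 kcal/mol to -1.0 kcal/mol for four in five; this step's correction lies inside that range. With 2.7 kcal/mol taken off, the electronic barrier met the barrier in free energy within 1.7 kcal/mol in at least four of five counted steps; the same serves for a further step of the class. On this step the rule predicts 62.0 kcal/mol, the calculation finds 63.3 kcal/mol, 1.3 kcal/mol away, inside the margin.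

How often such an estimate holds was counted on some computed cases of the class; for further cases it may hold less often.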